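The bonds to be made and broken stand between labelled atoms in `CC(=O)[N:5]=[S@:6](c1ccc(Cl)cc1)[CH2:2][C:7](C)=[CH2:9]>>CC(=O)[N:5]([CH2:9][C:7](C)=[CH2:2])[S:6]c1ccc(Cl)cc1`: C9-N5 forms and C2-S6 breaks. The step drawn here, read from left to right, is a [2,3] rearrangement of an allyl sulfilimine to an N-allyl sulfenamide.

The reactant is a neutral molecule built around S6, which carries three groups: a para-chlorophenyl ring, the methylene carbon C2, and N5 through a bond drawn double. The chlorine stands para to S6 on that ring. N5 also bears an acetyl group, bonded through its carbonyl carbon. S6 is drawn as a stereocentre with a defined configuration. C2 is joined to C7, and C7 is joined to the terminal methylene carbon C9 through the drawn carbon-carbon double bond. The reacting carbons C2 and C9 each bear two hydrogens and no other substituent, and a methyl group sits on C7, the carbon between them.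

The product, also neutral, is built around N5, which carries three groups by single bonds: the acetyl group, S6 and C9. S6 has two partners, N5 and the para-chlorophenyl ring, and the drawing gives it no configuration. The nitrogen-sulfur bond, drawn double in the reactant, is drawn single here. C9 is a methylene carbon between N5 and C7. C7-C2 rises to a double bond and C9-C7 drops to a single bond, and C2 is the terminal methylene carbon.

One set of geometries, optimised at B3LYP-D3(BJ)/def2-SVP, serves both levels; by reaction energy is meant the difference between the reactant and the product, each at its lowest located minimum; all energies are electronic energies in the gas phase. This step's reaction energy is -30.2 kcal/mol at B3LYP-D3(BJ)/def2-SVP and -23.7 kcal/mol at ωB97M-V/def2-TZVP: a shift of +6.5 kcal/mol. Within the class, over 70 counted steps, the median shift is +6.8 kcal/mol, with eight of ten between +5.8 kcal/mol and +8.2 kcal/mol; this step, one of those counted, lies inside that span. With a further step of this class in hand, the class's rule gives that step's reaction energy at ωB97M-V/def2-TZVP as the one at B3LYP-D3(BJ)/def2-SVP plus 6.8 kcal/mol, usually to within 1.4 kcal/mol (how far that span reaches from its median); the margin is on the shift between the two levels alone, not on how accurate either level is. On this step: -30.2 kcal/mol plus 6.8 kcal/mol gives -23.4 kcal/mol; the value computed at ωB97M-V/def2-TZVP is -23.7 kcal/mol, 0.3 kcal/mol away, inside the margin; if the 6.8 kcal/mol is left out, the gap comes to 6.5 kcal/mol.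

How often such an estimate holds was counted on some computed cases of the class; for further cases it may hold less often.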